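Student: Can you take me through this step, `C1CCC([C:9](=[O:3])[SiH3:6])C1>>C1CCC([C:9][O:3][SiH3:6])C1`?

Tutor: Gladly, and we can begin with the groups at the reacting atoms as drawn. On the left, C9 carries O3 through a double bond, Si6 through a single bond, and a ring carbon that bears one hydrogen. That ring is a saturated ring of five carbons. Si6 carries three hydrogens, and C9 is its only other partner. The step drawn here, read from left to right, is a 1,2-shift of silicon from carbon to oxygen in an acylsilane. On the right stands a carbene: C9 has two bonds, one to O3 and one to the ring carbon, and it bears no hydrogen. O3, a terminal atom on the left, links C9 and Si6 on the right. The new bond is Si6-O3. The bond that is gone is Si6-C9. C9-O3 drops to a single bond.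

The energies are electronic, in the gas phase; by reaction energy is meant the difference between the reactant and the product, each at its lowest located minimum; one set of geometries, optimised at B3LYP-D3(BJ)/def2-SVP, serves both levels. At M06-2X/def2-TZVP this step's reaction energy is 27.0 kcal/mol; at ωB97M-V/def2-TZVP it is 27.7 kcal/mol, a shift of +0.7 kcal/mol. Among the 105 steps counted for this class, the shift has its median at +0.6 kcal/mol; +0.3 kcal/mol to +0.8 kcal/mol holds eight of ten; this step is among those counted and lies inside that span. For a further step of this class, the class's rule gives that step's reaction energy at ωB97M-V/def2-TZVP as the one at M06-2X/def2-TZVP plus 0.6 kcal/mol, usually to within 0.3 kcal/mol (how far that span reaches from its median); that margin is on the change of level alone. This step by the rule: 27.0 kcal/mol plus 0.6 kcal/mol comes to 27.6 kcal/mol, where ωB97M-V/def2-TZVP gives 27.7 kcal/mol, a gap of 0.1 kcal/mol, inside the margin.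

How often such an estimate holds was counted on some computed cases of the class; for further cases it may hold less often.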